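I start with what the forecaster had. It could see the structures, the bonds that change, the level, the medium and what was asked. It could see no number of the calculation, neither an energy nor a length. I read the drawing the same way, with nothing else in hand.

The reaction as drawn is `[CH3:9][CH3:7].[H]/N=C(/C)[C:1](C)=[CH2:4]>>[CH2:9]=[CH2:7].[H]/N=C(/C)[CH:1](C)[CH3:4]`. Partner A is `[CH3:9][CH3:7]`, which bears H7, C7, H9 and C9, and partner B is `[H]/N=C(/C)[C:1](=[CH2:4])C`, which bears C1 and C4.

I go through the atoms one at a time. C7 and C9 are joined to each other, and each gives up one hydrogen. H7 leaves C7 and lands on C1. H9 leaves C9 and lands on C4. C1 carries a methyl group and the imine carbon. C4 is the methylene end. C7-H7 breaks and C9-H9 breaks. C1-H7 forms and C4-H9 forms. C1-C4 drops to a single bond. C7-C9 rises to a double bond. The reacting atoms form a ring of six atoms, running C1, H7, C7, C9, H9, C4.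

Now I retell the forecaster's reasoning. The forecaster reasoned that the carbon-hydrogen bonds of partner A were strong and unpolarized. It reasoned that nothing in partner A was set up to deliver hydrogen. It expected no help from polarity or from a heteroatom in the ring. It concluded that the transfer would be costly in energy. The forecaster judged that making the new double bond would cost about what saturating the old one would gain. It expected little driving force in either direction. The transition state should then sit near the middle of the path. The forming and breaking bonds should be stretched to similar lengths. C4-H9 and C9-H9 should both stand at such a partial length. It guessed a figure for the barrier and a figure for each of those two bonds.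

I take the height of the climb now. The level is ωB97M-V/def2-TZVP//B3LYP-D3(BJ)/def2-SVP in the gas phase and the energies are given in electronic energy, unless something else is named; a barrier is counted from the complex of the two partners. The calculation gives a barrier in electronic energy above the complex of the two partners at ωB97M-V/def2-TZVP//B3LYP-D3(BJ)/def2-SVP in the gas phase that comes to 53.9 kcal/mol. The blind forecast of 56.0 kcal/mol for the barrier in electronic energy above the complex of the two partners at ωB97M-V/def2-TZVP//B3LYP-D3(BJ)/def2-SVP in the gas phase was 2.1 kcal/mol too high. Between the two ends of the path I note a 3.8 kcal/mol reaction energy in electronic energy between the minima at the two ends of the path at ωB97M-V/def2-TZVP//B3LYP-D3(BJ)/def2-SVP in the gas phase.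

Next comes the saddle point itself. It carries a single imaginary frequency of 1181i cm-1. Along the path the bonds change in one stage.

I go to the terminal carbon of partner B. The optimised structures have C4-H9 measuring 1.10 Å at the product end of the path and C4-H9 measuring 1.26 Å at the transition state. The forecast of 1.42 Å for C4-H9 was 0.16 Å too long.

Now C9, on partner A. The path has C9-H9 measuring 1.10 Å at the reactant end of the path and C9-H9 measuring 1.53 Å at the transition state. For that bond, the forecast of 1.38 Å for C9-H9 was 0.15 Å too short.

The remaining two bonds of the ring stand at C1-H7 measuring 1.49 Å and C7-H7 measuring 1.28 Å.

The vibration at the saddle point involves all four of these bonds. C1-H7 makes up 29% of the stretching of the four forming and breaking bonds in the imaginary mode, and C9-H9 makes up 27% of the stretching of the four forming and breaking bonds in the imaginary mode. C7-H7 makes up 24% of the stretching of the four forming and breaking bonds in the imaginary mode, and C4-H9 makes up 20% of the stretching of the four forming and breaking bonds in the imaginary mode.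

I want the same bonds by a second measure. By bond order is meant the Wiberg bond order in the IAO basis, by charge the IAO charge, at B3LYP-D3(BJ)/def2-SVP. On the forming side, the bond order of C4-H9 at the transition state, 0.62, is larger than that of C1-H7, 0.35. On the breaking side, the bond order of C7-H7 at the transition state, 0.57, is larger than that of C9-H9, 0.34. The two carbon-carbon bonds stand at C7-C9 with a bond order of 1.36 at the transition state and C1-C4 with a bond order of 1.25.

Now I go bond by bond through the progress. C4-H9 has made 64% of its change in bond order, and C1-H7 has made 37% of its change in bond order. C9-H9 has made 65% of its change in bond order, and C7-H7 has made 41% of its change in bond order. The ring as a whole has a synchronicity of 0.84 at the transition state. The four forming and breaking bonds have made 52% of their change in bond order on average at the transition state. As to where the saddle point sits on the path, the blind forecast that the transition state would be central holds: this is a central transition state.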